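`COC(=O)C[C:2]#[N+:3][S-:4].N#CC[N:6]=[CH2:1]`

Look at the reaction as drawn, and find the two bonds you have to make, C2-C1 and S4-N6: `COC(=O)C[C:2]#[N+:3][S-:4].N#CC[N:6]=[CH2:1]>>COC(=O)C[C:2]1=[N:3][S:4][N:6](CC#N)[CH2:1]1`. No bond is lost outright, but C1-N6 drops to a single bond, and C2-N3 goes from a triple bond to a double bond. The step drawn here, read from left to right, is a 1,3-dipolar cycloaddition of a nitrile sulfide to an imine. This way round is one of two ways in which these two partners could add; calculation alone does not settle which way such partners take in an experiment.

Now meet the two molecules: partner A is `COC(=O)C[C:2]#[N+:3][S-:4]`, which bears C2, N3 and S4, and partner B is `[CH2:1]=[N:6]CC#N`, which bears C1 and N6. What sits on the reacting atoms? On C2 you find a methylene group that carries the ester group, and on N6 a methylene group that carries the cyano group. C1 is a methylene end, and S4 bears the formal negative charge, next to N3 with its formal positive charge. The product, `COC(=O)CC1=NSN(CC#N)C1`, holds a ring of five atoms.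

So you have questions to put. How long are the new bonds at the transition state? Do the two come along by the same amount? Which partner gives electrons, and which partner pays for the bending?

Go to the saddle point, then. The optimised structure there has lengths of 2.08 Å for C2-C1 and 2.63 Å for S4-N6 at the transition state. In the finished ring you have C2-C1 measuring 1.53 Å at the product end of the path and S4-N6 measuring 1.76 Å. One convention for what comes next: by bond order is meant the Wiberg bond order in the IAO basis, by charge the IAO charge, at B3LYP-D3(BJ)/def2-SVP. How far has each new bond come? C2-C1 has made 39% of its change in bond order at the transition state, and S4-N6 has made 29% of its change in bond order. Where does that leave the saddle point between the two ends? On average the two forming bonds stand at 34% of their change in bond order, and this is an early transition state. And how does the path run? Along the path the bonds change in one stage.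

Now the electrons. Which way do they move? Partner A has given up 0.11 e of charge at the transition state, and partner B has taken up 0.11 e of charge at the transition state.

Energies come next, and unless the sentence names something else, read every energy as free energy (low modes after Grimme, 1 M) at ωB97M-V/def2-TZVP on geometries from B3LYP-D3(BJ)/def2-SVP in the gas phase and every barrier as measured from the separated molecules. Take the orbitals: the gap from the HOMO of partner B to the LUMO of partner A at B3LYP-D3(BJ)/def2-SVP, 7.1 eV, is larger than the gap from the HOMO of partner A to the LUMO of partner B at B3LYP-D3(BJ)/def2-SVP, 4.9 eV. How high is the climb? The calculation gives a 24.5 kcal/mol barrier at ωB97M-V/def2-TZVP//B3LYP-D3(BJ)/def2-SVP in the gas phase, in free energy (low modes after Grimme, 1 M), above the separated molecules. What does it cost to bend each partner into shape? The electronic distortion energy of partner A at B3LYP-D3(BJ)/def2-SVP in the gas phase, 19.7 kcal/mol, is larger than that of partner B, 8.2 kcal/mol. And the bending set beside the attraction between the bent partners? The 19.7 kcal/mol of electronic energy to distort partner A, the 8.2 kcal/mol of electronic energy to distort partner B and the electronic interaction energy of -24.7 kcal/mol between them add up to the barrier of 3.2 kcal/mol in electronic energy above the separated molecules at B3LYP-D3(BJ)/def2-SVP in the gas phase. Where does the step end? It comes to rest at a reaction energy of -26.0 kcal/mol at ωB97M-V/def2-TZVP//B3LYP-D3(BJ)/def2-SVP in the gas phase, in free energy (low modes after Grimme, 1 M), between the separate, relaxed molecules of the two sides.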